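`CC(C)O[C:2](=[O:1])[CH:7]=[C:10]=[O:6].C[C:9](C(F)(F)F)=[O:5]`

Two bonds have to be made here, O1-C9 and C10-O5, and you can read both off the drawing: `CC(C)O[C:2](=[O:1])[CH:7]=[C:10]=[O:6].C[C:9](C(F)(F)F)=[O:5]>>CC(C)O[C:2]1=[CH:7][C:10](=[O:6])[O:5][C@@:9](C)(C(F)(F)F)[O:1]1`. Nothing has to be broken outright. Start with the left-hand partner, `CC(C)O[C:2](=[O:1])[CH:7]=[C:10]=[O:6]`. C2 carries O1 and the isopropoxy group, and it is joined to C7, which is doubly bonded to C10, and C10 in turn is doubly bonded to O6. Now the second partner, `C[C:9](=[O:5])C(F)(F)F`: C9 carries a methyl group and a trifluoromethyl group and is doubly bonded to O5. You can see the job. O1 ends up bonded to C9, and O5 ends up bonded to C10. The product is `CC(C)O[C:2]1=[CH:7][C:10](=[O:6])[O:5][C@@:9](C)(C(F)(F)F)[O:1]1`. Its drawing holds a six-membered ring. Walk round that ring with me and you pass C2, C7, C10, O5, C9 and O1. Keep your eye on C10: it ends up with O5 as a new neighbour, next to O6 and C7. C9 ends up bearing O1, O5, the methyl group and the trifluoromethyl group. What else does the drawing ask of you? C2-C7 rises to a double bond, O1-C2 drops to a single bond, C7-C10 drops to a single bond and C9-O5 drops to a single bond.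

The step drawn here, read from left to right, is a [4+2] cycloaddition of an alpha-oxoketene with a carbonyl compound to a 1,3-dioxin-4-one.

You have the structures in front of you, so let us walk the path from the reactant end and put the questions as we go. For the energies, barriers are counted from the complex of the two partners; unless something else is named they are given in electronic energy, in the gas phase, at B3LYP-D3(BJ)/def2-SVP. For the bonds, the bond orders are of Wiberg's kind, in the IAO basis and the charges are IAO charges.

Look at the pair O1 and C9 and the pair C10 and O5 on the climb: at 24% of the stretch of the path in which the bonds change the electronic energy at B3LYP-D3(BJ)/def2-SVP in the gas phase is 5.1 kcal/mol above the complex of the two partners, with O1-C9 at 2.21 Å (bond order 0.11), C10-O5 at 2.31 Å (0.09). How high is the pass? The climb comes out as a 7.8 kcal/mol barrier in electronic energy above the complex of the two partners at B3LYP-D3(BJ)/def2-SVP in the gas phase. Right beside it stands an 11.6 kcal/mol barrier in electronic energy above the complex of the two partners at ωB97M-V/def2-TZVP//B3LYP-D3(BJ)/def2-SVP in the gas phase. Where does the transition state lie? The transition state lies at 57% of the stretch of the path in which the bonds change. And how far have the bond changes come there? Judged by how far the bond changes have come, the transition state is early. Which of O1-C9 and C10-O5 has come further at that point? O1-C9 and C10-O5 are about equally far along at the transition state.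

Now take the whole path. Do O1-C9 and C10-O5 change together, or does one go ahead of the other? Along the path O1-C9 and C10-O5 change together. Where does each of them reach its midpoint? O1-C9 is half changed at 68% of the stretch of the path in which the bonds change, and C10-O5 is half changed at 69% of that stretch. The path runs in one stage.

Now return to O1-C9 and C10-O5 on the other side of the pass: at 98% of the stretch of the path in which the bonds change the electronic energy at B3LYP-D3(BJ)/def2-SVP in the gas phase is 7.9 kcal/mol below the complex of the two partners, with O1-C9 at 1.48 Å (bond order 0.84), C10-O5 at 1.46 Å (0.85). The point at 98% of that stretch is not the path's end: its energy stands 3.9 kcal/mol above the minimum at the product end of the path. The calculation gives a -11.8 kcal/mol reaction energy in electronic energy between the minima at the two ends of the path at B3LYP-D3(BJ)/def2-SVP in the gas phase.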